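The question: for the step `[CH2:2]=[S+:4][O-:7].C[C:3]#[C:9]c1cccc([N+](=O)[O-])c1>>C[C:3]1=[C:9](c2cccc([N+](=O)[O-])c2)[CH2:2][S:4][O:7]1`, how high is the barrier, how long are the forming bonds at the transition state, and where along the path does that state stand?

The forecaster saw the structures, the bonds that change, the level and the medium; it saw no number of the calculation. The step drawn here, read from left to right, is a 1,3-dipolar cycloaddition of a sulfine (a thiocarbonyl oxide) to an alkyne. Partner A is `[CH2:2]=[S+:4][O-:7]`, which bears C2, S4 and O7, and partner B is `C[C:3]#[C:9]c1cccc([N+](=O)[O-])c1`, which bears C3 and C9. In partner A, S4 links C2 to O7. In partner B, C3 carries the methyl group and C9 carries the nitrophenyl ring. C2-C9 and O7-C3 form in this step. The drawn product holds a five-membered ring.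

The forecaster reasoned that the largest coefficient of the filled frontier orbital sat on C2 and made it the nucleophilic end of the dipole. It thought O7 the less reactive end because its lone pairs were held by the formally positive sulfur. It reasoned that the nitrophenyl group withdrew electron density and made C9 the more electrophilic carbon, a mistaken premise, since such a group makes the far carbon, C3, the more electrophilic one. The forecaster concluded that C2 should pair with C9. At the transition state C2-C9 should be appreciably shorter than O7-C3.

For the barrier, the forecaster reasoned that bending the linear alkyne would cost energy and that the sulfine was only a modest dipole. It expected the nitro group to help by lowering the empty orbital of the alkyne. The methyl group was thought to add slightly to the cost. The forecaster inferred its barrier from these points. The forecaster pictured the alkyne already bent and the sulfine pyramidalizing at the saddle point. It concluded that the transition state would sit about midway along the path.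

Now the calculation. The path has a single stage. For the energies, the level is ωB97M-V/def2-TZVP//B3LYP-D3(BJ)/def2-SVP in the gas phase and the energies are given in electronic energy, unless something else is named; a barrier is counted from the complex of the two partners. The climb from the complex comes out as a barrier in electronic energy above the complex of the two partners at ωB97M-V/def2-TZVP//B3LYP-D3(BJ)/def2-SVP in the gas phase that comes to 28.3 kcal/mol. The blind forecast of 22.0 kcal/mol for the barrier in electronic energy above the complex of the two partners at ωB97M-V/def2-TZVP//B3LYP-D3(BJ)/def2-SVP in the gas phase was 6.3 kcal/mol too low. The step as a whole comes with a -45.7 kcal/mol reaction energy in electronic energy between the minima at the two ends of the path at ωB97M-V/def2-TZVP//B3LYP-D3(BJ)/def2-SVP in the gas phase.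

Turning to the geometry, the saddle point has a single imaginary frequency of 452i cm-1. In that mode, of the stretching of the two forming bonds in the imaginary mode, C2-C9 makes up 63%, and of the stretching of the two forming bonds in the imaginary mode, O7-C3 makes up 37%. The optimised structure has a C2-C9 distance of 2.23 Å at the transition state. The forecast of 2.15 Å for C2-C9 was 0.08 Å too short, which counts as a hit. The same structure has an O7-C3 distance of 2.14 Å. The forecast of 2.45 Å for O7-C3 was 0.31 Å too long. The forecast that C2-C9 would be appreciably shorter than O7-C3 does not hold: C2-C9 is the longer of the two. At the other end of the path stand a C2-C9 distance of 1.52 Å at the product end of the path and an O7-C3 distance of 1.36 Å.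

For the bonding itself, bond orders are Wiberg bond orders in the IAO basis and charges are IAO charges, at B3LYP-D3(BJ)/def2-SVP. The saddle point carries a C2-C9 bond order of 0.33 at the transition state and an O7-C3 bond order of 0.30. The bonds already present in the partners appear there with a C2-S4 bond order of 1.40, a C9-C3 bond order of 2.36 and an S4-O7 bond order of 1.15. Between the partners, partner B has given up 0.03 e of charge at the transition state, and partner A has taken up 0.03 e of charge at the transition state. Measured against the product, C2-C9 has covered 33% of the way to its product bond order at the transition state, and O7-C3 has covered 28% of the way to its product bond order. On average the two forming bonds stand at 30% of their change in bond order. The blind forecast that the transition state would be central does not hold: this is an early transition state.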